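`C[c:1]1[n:5][n:6](-c2ccccc2)[c:9](=O)[o:4]1>>C[C:1]#[N+:5][N-:6]c1ccccc1.O=[C:9]=[O:4]`

`C[Si](C)(C)C[n:6]1[n:5][c:1](C)[o:4][c:9]1=O>>C[Si](C)(C)C[N-:6][N+:5]#[C:1]C.O=[C:9]=[O:4]`

Read from left to right, both reactions drawn here are of one class: each is a loss of carbon dioxide from a 1,3,4-oxadiazol-2(3H)-one to a nitrile imine.

What stays the same in the phenyl member and the (trimethylsilyl)methyl member is the ring and the way it comes apart. Each starting material is built on a five-membered ring. Going round it, C1 is bonded to N5, N5 to N6, N6 to C9, C9 to O4, and O4 back to C1. C1 carries a methyl group, and C9 is a carbonyl carbon. Two bonds break, C1-O4 and N6-C9, and no new bond forms between separate atoms. In the same step, C9-O4 rises to a double bond, and C9 comes away with its two oxygens as carbon dioxide. The other product is an open chain: the methyl group on C1, a triple bond from C1 to N5, then a single bond from N5 to N6, with a formal positive charge on N5 and a formal negative charge on N6. The one group that changes sits directly on N6, a reacting atom at one end of a breaking bond. In the phenyl member, a ring carbon of the benzene ring is attached to N6. In the (trimethylsilyl)methyl member, a methylene carbon is attached to N6, and that carbon carries a silicon with three methyl groups.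

Both kinds of energy are computed on one set of geometries, optimised at B3LYP-D3(BJ)/def2-SVP, with the harmonic frequencies from there; a barrier means, for both members, the height above the reactant at its lowest located minimum; no lower barrier is named where the two lie within 1.0 kcal/mol; the barriers are given at B3LYP-D3(BJ)/def2-SVP, in the gas phase, all of them; 298.15 K and 1 atm, ideal gas, are the conditions of the free energies.

In electronic energy one finds a barrier of 54.3 kcal/mol for the phenyl member and of 55.0 kcal/mol for the (trimethylsilyl)methyl member: 0.7 kcal/mol apart, and so too close to call.

In free energy the calculation gives 48.3 kcal/mol for the phenyl member and 50.6 kcal/mol for the (trimethylsilyl)methyl member, a gap of 2.3 kcal/mol with the phenyl member as the lower.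

The change from electronic energy to free energy moves the phenyl member's barrier by -6.0 kcal/mol and the (trimethylsilyl)methyl member's by -4.4 kcal/mol; the (trimethylsilyl)methyl member's barrier less the phenyl member's makes a gap of +0.7 kcal/mol before the change and of +2.3 kcal/mol after, a move of 1.6 kcal/mol.

Among 86 counted pairs that 41 reactions of the class form, the median size of a barrier's move is 5.6 kcal/mol, that of a gap's move 0.5 kcal/mol; 1.2 kcal/mol or less is the move of eight gaps in ten; the order that is called in electronic energy, in 29 pairs, stands in free energy in 28, is turned round in none and is too close to call in 1; this pair is among those counted.

Should a further pair of this class come up, the estimate of the gap in free energy is the gap in electronic energy, to within 1.2 kcal/mol in eight cases of ten; against a gap's 0.5 kcal/mol, a barrier's own median move is 5.6 kcal/mol: twice as much or more; none of these numbers says how accurate the harmonic treatment is.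

This pair's gap moves by 1.6 kcal/mol, beyond the allowance of 1.2 kcal/mol; the order of the two is too close to call in electronic energy and called in free energy, with the phenyl member the lower.

How often such an estimate holds was counted on some computed cases of the class; for further cases it may hold less often.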